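The diazo compound `CN(C)C(=O)[CH:6]=[N+:7]=[N-:5]` carries on C6 one hydrogen and a dimethylamide group, whose carbonyl carbon is bonded directly to C6. The amide nitrogen holds two methyl groups, and the carbonyl group stands between that nitrogen and C6. C6 is also bonded to N7, the central nitrogen of the diazo unit, which bears the formal positive charge, and N7 is bonded to the terminal nitrogen N5, which bears the formal negative charge. In the alkyne `C[C:1]#[C:3]C(F)F`, C1 and C3 are joined by the triple bond; C1 carries a methyl group and C3 a difluoromethyl group, with the two fluorine atoms on the carbon bonded to C3.

Taken as drawn, the two combine as follows: `CN(C)C(=O)[CH:6]=[N+:7]=[N-:5].C[C:1]#[C:3]C(F)F>>CN(C)C(=O)[C@@H:6]1[N:7]=[N:5][C:1](C)=[C:3]1C(F)F`. As drawn, from left to right, this step is a 1,3-dipolar cycloaddition of a diazo compound to an alkyne.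

Two bonds form in the drawing, C6-C3 and N5-C1. C6 is thus joined to the carbon bearing the difluoromethyl group and N5 to the carbon bearing the methyl group, so a ring closes through C6, N7, N5, C1 and C3. C6-N7 drops to a single bond, C3-C1 is drawn as a double bond on the right, and C6 keeps its hydrogen and its dimethylamide group. The drawing leaves open where the energy maximum lies between these structures, how high it stands, and how far the bond changes have come there.

In what comes, the level is B3LYP-D3(BJ)/def2-SVP in the gas phase, the energies are given in electronic energy and a barrier is counted from the complex of the two partners, unless something else is named. For the bonds, by bond order is meant the Wiberg bond order in the IAO basis.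

The distances to watch along the path are those between C6 and C3 and between N5 and C1, the two pairs of atoms that the drawing joins. 2% into the stretch of the path in which the bonds change, the electronic energy at B3LYP-D3(BJ)/def2-SVP in the gas phase stands at 13.8 kcal/mol above the complex of the two partners; C6-C3 is 2.60 Å long (bond order 0.06), N5-C1 is 2.58 Å long (0.06).

Where on the path does the transition state lie? The transition state comes at 33% of the stretch of the path in which the bonds change. How high does it stand? The calculation finds a 21.5 kcal/mol barrier above the complex of the two partners, in electronic energy at B3LYP-D3(BJ)/def2-SVP in the gas phase. Beside it stands a 23.6 kcal/mol barrier above the complex of the two partners, in electronic energy at ωB97M-V/def2-TZVP//B3LYP-D3(BJ)/def2-SVP in the gas phase. How far have the bond changes come at that point? Judged by how far the bond changes have come at the transition state, 27% on average (under 40% early, over 60% late), the transition state is early; the per cent of the stretch says where it lies on the way, which is another measure. The path runs in one stage.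

Again the view goes to C6 and C3, and to N5 and C1. 96% into the stretch of the path in which the bonds change, the electronic energy at B3LYP-D3(BJ)/def2-SVP in the gas phase stands at 26.3 kcal/mol below the complex of the two partners; C6-C3 is 1.58 Å long (bond order 0.95), N5-C1 is 1.56 Å long (0.98). From the point at 96% of that stretch the energy has 19.7 kcal/mol yet to fall to the minimum at the product end of the path. The step has a reaction energy that comes to -46.0 kcal/mol between the minima at the two ends of the path, in electronic energy at B3LYP-D3(BJ)/def2-SVP in the gas phase.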